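In `C[c:5]1[cH:4][cH:2]c(=O)o[cH:3]1.O=[N+]([O-])c1ccc([C:8]#[CH:7])cc1>>C[C:5]1=[CH:4][C@H:2]2C(=O)O[C@@H:3]1[CH:7]=[C:8]2c1ccc([N+](=O)[O-])cc1`, what has to be made between C2, C3, C7 and C8, and what has to change along C2-C4, C4-C5, C5-C3 and C8-C7?

As drawn, from left to right, this step is a Diels-Alder reaction of a 2-pyrone with an alkyne.

What is `C[c:5]1[cH:4][cH:2]c(=O)o[cH:3]1`? It is a six-membered ring of five carbons and one oxygen. The carbonyl carbon stands between C2 and the ring oxygen, and the ring oxygen is bonded to C3. From C2 the ring runs on through C4 and C5 to C3. C5 bears a methyl group, while C2, C3 and C4 each bear one hydrogen.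

What is `[CH:7]#[C:8]c1ccc([N+](=O)[O-])cc1`? It is a terminal alkyne on a benzene ring. C8 bears that ring, which carries a nitro group at the position opposite C8. C7 bears one hydrogen.

Which atoms are joined? C2 and C3 are the two ends of the carbon chain C2, C4, C5, C3, and C7 and C8 are the two alkyne carbons. C2-C8 forms, so the ring carbon beside the carbonyl group takes the alkyne carbon with the aryl group. C3-C7 forms, so the ring carbon beside the ring oxygen takes the alkyne carbon with the hydrogen.

What becomes of the remaining bonds? C4-C5 rises to a double bond. C2-C4 and C5-C3 each drop to a single bond. C8-C7 drops from a triple to a double bond.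

What is new in `C[C:5]1=[CH:4][C@H:2]2C(=O)O[C@@H:3]1[CH:7]=[C:8]2c1ccc([N+](=O)[O-])cc1`? A six-membered carbon ring now runs through C2, C4, C5, C3, C7 and C8, and the ester group spans C2 and C3 as a bridge. C2 and C3 are stereocentres, each keeping its hydrogen and bearing three further ring bonds. C5 keeps its methyl group, C8 its aryl group, and C4 and C7 their hydrogens.

B3LYP-D3(BJ)/def2-SVP, gas phase, for energies, geometries and harmonic frequencies alike; in this class two molecules meet at the saddle point, and both barriers count from the separated molecules.

Zero-point energy is what a molecule's vibrations keep at absolute zero; a barrier takes in its change from starting point to saddle point.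

The barrier goes from 15.7 kcal/mol in electronic energy to 16.0 kcal/mol with zero-point energy: by +0.3 kcal/mol.

Four in five of 157 counted reactions of the class show a correction from +0.5 kcal/mol to +1.0 kcal/mol, median +0.7 kcal/mol.

Adding 0.7 kcal/mol to the electronic barrier of each of these reactions gave the one with zero-point energy to within 0.3 kcal/mol in at least four cases in five: the margin to keep.

15.7 kcal/mol plus 0.7 kcal/mol makes 16.4 kcal/mol; computed: 16.0 kcal/mol; the gap, 0.4 kcal/mol, lies outside the margin.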